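For the step `C[B:5](C)[C@H:6]1[CH:7]=[CH:2][CH:1]=[C:8]1c1ccc(F)cc1>>C[B:5](C)[C@@H:7]1[CH:6]=[C:8](c2ccc(F)cc2)[CH:1]=[CH:2]1`, how high is the barrier and what does the transition state look like?

The forecaster could see the two structures and the bonds that change, and it could see no computed number. The structures show a five-membered carbon ring. In the reactant C6 carries the dimethylboryl group, and its ring neighbours are C7 and C8. C8 bears the fluorophenyl group. The ring double bonds are drawn at C7-C2 and C1-C8. In the product the boron stands on C7, and the ring double bonds are drawn at C6-C8 and C2-C1. So B5-C7 forms, B5-C6 breaks, C7-C2 and C1-C8 each drop to a single bond, and C6-C8 and C2-C1 each rise to a double bond. As drawn, from left to right, this step is a [1,5]-sigmatropic shift of a boryl group around a cyclopentadiene ring.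

The forecaster pictured the boron atom bridging C6 and C7 at the saddle point. It reasoned that the empty p orbital on boron would accept electron density from the ring while the boron left C6. The forecaster concluded that the Lewis acidity of boron would assist the step strongly. It assumed that the fluorophenyl group would stabilize both sides to a comparable degree, since it would stay on a diene carbon on both sides. The forecaster inferred that the step would be close to thermoneutral. With a step so balanced, the transition state should be central. The two boron-carbon bonds should be of similar length and clearly stretched. The forecaster expected the forming bond to be marginally the longer, since the aryl-bearing side of the ring would be slightly more electron-rich in the reactant.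

The energies come first. What follows is free energy (harmonic, 1 atm) at ωB97M-V/def2-TZVP on geometries from B3LYP-D3(BJ)/def2-SVP in the gas phase wherever nothing else is named, with each barrier counted from the reactant at its lowest located minimum. The calculation gives the step a barrier of 4.3 kcal/mol in free energy (harmonic, 1 atm) above the reactant at its lowest located minimum at ωB97M-V/def2-TZVP//B3LYP-D3(BJ)/def2-SVP in the gas phase. The blind forecast of 12.0 kcal/mol for the barrier in free energy (harmonic, 1 atm) above the reactant at its lowest located minimum at ωB97M-V/def2-TZVP//B3LYP-D3(BJ)/def2-SVP in the gas phase was 7.7 kcal/mol too high. Next comes a reaction energy of 1.1 kcal/mol in free energy (harmonic, 1 atm) between the separate, relaxed molecules of the two sides at ωB97M-V/def2-TZVP//B3LYP-D3(BJ)/def2-SVP in the gas phase.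

The geometry of the saddle point is the next question. On the forming side, the optimised structure has B5-C7 measuring 1.76 Å at the transition state. The forecast of 1.84 Å for B5-C7 was 0.08 Å too long, which counts as a hit. The path ends with B5-C7 measuring 1.62 Å at the product end of the path. The bond being given up opens the path with B5-C6 measuring 1.61 Å at the reactant end of the path. The saddle point has B5-C6 measuring 1.80 Å at the transition state. The forecast of 1.80 Å for B5-C6 was exactly right, which counts as a hit. The frequencies of this structure include a single imaginary frequency of 236i cm-1. In that motion, B5-C7 makes up 43% of the stretching of the two forming and breaking bonds in the imaginary mode, and B5-C6 makes up 57% of the stretching of the two forming and breaking bonds in the imaginary mode.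

Bonding is the last question. Bond orders are Wiberg bond orders in the IAO basis and charges are IAO charges, at B3LYP-D3(BJ)/def2-SVP. The two bonds to boron carry a bond order of 0.57 for B5-C7 at the transition state and a bond order of 0.51 for B5-C6. In the ring, the same structure has a bond order of 1.27 for C6-C8 and a bond order of 1.49 for C2-C1. Beside them stand a bond order of 1.25 for C7-C2 and a bond order of 1.35 for C1-C8. How far have the bonds come? B5-C7 stands at 61% of its change in bond order, and B5-C6 stands at 51% of its change in bond order. The two forming and breaking bonds have made 56% of their change in bond order on average, with a synchronicity of 0.91 at the transition state. The blind forecast that the transition state would be central holds: this is a central transition state.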